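How does the step `C[N:1]1[CH2:9][C@@:5](C)(C2OCCO2)[C:2]1=O>>C[N:1]=[C:2]=O.C[C:5](C1OCCO1)=[CH2:9]` run, bond by bond, and how high is its barrier? Two bonds have to break, C5-C2 and C9-N1, and of the remaining ring bonds C5-C9 rises to a double bond and N1-C2 rises to a double bond. The reactant holds a four-membered ring, and these four bonds are its sides. The step drawn here, read from left to right, is a [2+2] cycloreversion of a beta-lactam to an alkene and an isocyanate. The fragments that leave are `C[N:1]=[C:2]=O`, which keeps the methyl group on N1, and `[CH2:9]=[C:5](C)C1OCCO1`, which keeps the methyl group and the dioxolane ring on C5. C2 carries the carbonyl oxygen throughout, and C9 is an unsubstituted methylene group.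

Do the two ring bonds go in one event, or does an intermediate lie between them? Which of the two runs ahead, the bond at the substituted carbon C5 or the bond at the nitrogen? The path has a single stage. The reactant starts with C5-C2 at 1.55 Å at the reactant end of the path and C9-N1 at 1.46 Å. The saddle point on that path shows 1.82 Å for C5-C2 and 2.30 Å for C9-N1 at the transition state, and it has a single imaginary frequency of 481i cm-1.

How far has each bond come? The bond orders are of Wiberg's kind, in the IAO basis and the charges are IAO charges, at B3LYP-D3(BJ)/def2-SVP. The bond order of C9-N1 at the transition state, 0.23, is smaller than that of C5-C2, 0.52. C9-N1 stands at 76% of its change in bond order at the transition state, while C5-C2 stands at 42% of its change in bond order. As for the sequence, along the path C9-N1 changes before C5-C2. The other two ring bonds show C5-C9 with a bond order of 1.31 at the transition state and N1-C2 with a bond order of 1.48. Where between reactant and product does this structure lie? This is a central transition state, and on average the two breaking bonds stand at 59% of their change in bond order at the transition state.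

Where does the charge go as C9-N1 stretches? N1 carries -0.17 e on N1 at the reactant end of the path, then -0.41 e on N1 at the transition state. C9 carries -0.14 e on C9 at the reactant end of the path, then -0.10 e on C9 at the transition state. At the other breaking bond, C5 carries -0.04 e on C5 at the reactant end of the path, then -0.04 e on C5 at the transition state. And which bond carries the motion across the top of the barrier? Of the stretching of the two breaking bonds in the imaginary mode, C5-C2 makes up 80%.

How high is that barrier, and where does the step end? For the energies, what follows is electronic energy at ωB97M-V/def2-TZVP on geometries from B3LYP-D3(BJ)/def2-SVP in the gas phase, with each barrier counted from the minimum at the reactant end of the path, wherever nothing else is named. The climb comes out as a barrier of 61.6 kcal/mol in electronic energy above the minimum at the reactant end of the path at ωB97M-V/def2-TZVP//B3LYP-D3(BJ)/def2-SVP in the gas phase. The step closes with a reaction energy of 14.8 kcal/mol in electronic energy between the minima at the two ends of the path at ωB97M-V/def2-TZVP//B3LYP-D3(BJ)/def2-SVP in the gas phase.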